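The question: for the step `C[N+:7](C)(C)[N-:9][C:2](=[O:5])[CH2:3]C1OCCO1>>C[N:7](C)C.C1COC([CH2:3][N:9]=[C:2]=[O:5])O1`, which bonds change, where does the transition state lie, how high is the barrier, and in what order do the bonds move?

At the reactant end of the path the molecule is `C[N+:7](C)(C)[N-:9][C:2](=[O:5])[CH2:3]C1OCCO1`, and every bond stands as drawn. N7 carries three methyl groups and a formal positive charge. It is bonded to N9, which carries a formal negative charge. N9 is bonded in turn to the acyl carbon C2, and C2 carries O5 as its carbonyl oxygen and C3 as a methylene group. C3 is bonded to a carbon of a ring. That ring has five atoms, two of them oxygen. As drawn, the ring is the same on both sides of the reaction.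

The right-hand side holds two molecules. One is `C[N:7](C)C`, which keeps N7 and its three methyl groups. The other is `C1COC([CH2:3][N:9]=[C:2]=[O:5])O1`, in which C3 stands on N9, N9 is double bonded to C2, and C2 is double bonded to O5. Reading the two sides against each other, C3-N9 forms, C3-C2 breaks and N9-N7 breaks. C2-N9 rises to a double bond. C3 thus exchanges C2 for N9 as its neighbour, and N9 exchanges N7 for C3. As drawn, from left to right, this step is a Curtius-type rearrangement of an N-acyl aminimide, the carbon group passing from the acyl carbon to nitrogen as the tertiary amine leaves.

Two conventions apply to all that comes next. Unless the sentence names something else, read every energy as electronic energy at B3LYP-D3(BJ)/def2-SVP in the gas phase and every barrier as measured from the minimum at the reactant end of the path. Charges are IAO charges and bond orders are Wiberg bond orders in the IAO basis.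

Along the path the bonds change in one stage. Where on that path does the transition state lie? The transition state is reached at 49% of the stretch of the path in which the bonds change. For the bonds at C3 and N9, 49% into the stretch of the path in which the bonds change, the electronic energy at B3LYP-D3(BJ)/def2-SVP in the gas phase stands at 35.6 kcal/mol above the minimum at the reactant end of the path; C3-N9 is 1.99 Å long (bond order 0.36), C3-C2 is 1.78 Å long (0.49), N9-N7 is 2.26 Å long (0.21).

How high is that crest? The calculation gives a barrier of 35.6 kcal/mol above the minimum at the reactant end of the path, in electronic energy at B3LYP-D3(BJ)/def2-SVP in the gas phase. Beside it stands a barrier of 39.5 kcal/mol above the minimum at the reactant end of the path, in electronic energy at ωB97M-V/def2-TZVP//B3LYP-D3(BJ)/def2-SVP in the gas phase.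

Is this transition state early, central or late? Early or late is judged here by the bond orders: on average the three forming and breaking bonds have come 54% of their way at the transition state (early under 40%, late over 60%), which makes it central; the place on the way, in per cent of the stretch, is a second measure.

How does N9-N7 stand against the other two bonds at the transition state? At the transition state, N9-N7 is further along than C3-N9, and at the transition state, C3-C2 is less advanced than N9-N7.

Do the bonds change together or one after the other? Along the path C3-N9 lags behind N9-N7, and along the path C3-C2 lags behind N9-N7.

How far along the stretch is each bond half changed? N9-N7 is half changed at 32% of the stretch of the path in which the bonds change; C3-C2 is half changed at 49% of that stretch; C3-N9 is half changed at 59% of that stretch.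

Then, for C3-N9, C3-C2 and N9-N7 once more, 97% into the stretch of the path in which the bonds change, the electronic energy at B3LYP-D3(BJ)/def2-SVP in the gas phase stands at 0.6 kcal/mol above the minimum at the reactant end of the path; C3-N9 is 1.52 Å long (bond order 0.89), C3-C2 is 2.10 Å long (0.06), N9-N7 is 2.74 Å long (0.01).

The point at 97% of that stretch is not the path's end: its energy stands 27.6 kcal/mol above the minimum at the product end of the path. The calculation finds a reaction energy that comes to -27.0 kcal/mol between the minima at the two ends of the path, in electronic energy at B3LYP-D3(BJ)/def2-SVP in the gas phase.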